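`Fc1ccc([N:7]=[N+:9]=[N-:6])cc1.C/[CH:1]=[CH:3]\CC#N`

Notes to self on this azide step, starting from the drawing. In the azide, N7 carries the fluorophenyl ring, N9 sits in the middle, and N6 is the bare terminal nitrogen. In the alkene, C1 carries a methyl group and C3 carries a cyanomethyl group, with the two groups cis across the double bond.

The step as drawn: `Fc1ccc([N:7]=[N+:9]=[N-:6])cc1.C/[CH:1]=[CH:3]\CC#N>>C[C@@H:1]1[N:7](c2ccc(F)cc2)[N:9]=[N:6][C@@H:3]1CC#N`

Two bonds form, N7-C1 and N6-C3. C1-C3 drops to a single bond, and so does N7-N9. The product has a five-membered ring of three nitrogens and two carbons.

The step drawn here, read from left to right, is a 1,3-dipolar cycloaddition of an azide to an alkene.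

The forecaster reasoned that the cyano group would act only through the methylene, and it judged the alkene essentially unactivated. It thought the fluorophenyl group would make the dipole a bit more electrophilic. With both alkene carbons substituted, a cost beyond that of a terminal alkene would be expected at the transition state. The barrier should be higher than for a monosubstituted alkene, and it should still be accessible. The forecaster reasoned that trading a pi bond and the weak nitrogen-nitrogen pi interaction for two new sigma bonds would release a lot of energy. Against that it expected some cost from the adjacent ring substituents and from lost conjugation between azide and aryl ring.

So how high is the saddle point? Convention for these notes: energies are given in electronic energy at ωB97M-V/def2-TZVP//B3LYP-D3(BJ)/def2-SVP in the gas phase and a barrier is counted from the separated molecules, unless something else is named. The calculation gives a barrier of 17.3 kcal/mol above the separated molecules, in electronic energy at ωB97M-V/def2-TZVP//B3LYP-D3(BJ)/def2-SVP in the gas phase.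

The blind forecast of 24.0 kcal/mol for the barrier in electronic energy above the separated molecules at ωB97M-V/def2-TZVP//B3LYP-D3(BJ)/def2-SVP in the gas phase lies 6.7 kcal/mol over the calculated value.

That count starts from two molecules at infinite distance, and there is a second place to start. The two partners form a complex at the reactant end of the path, and from that minimum the step shows a barrier of 24.3 kcal/mol above the complex of the two partners, in electronic energy at ωB97M-V/def2-TZVP//B3LYP-D3(BJ)/def2-SVP in the gas phase. As for how far apart the two zeros lie, counted from the complex of the two partners the barrier in electronic energy at B3LYP-D3(BJ)/def2-SVP in the gas phase is 8.9 kcal/mol higher than counted from the separated molecules. One caution: in a basis of this size each partner borrows the other's basis functions once the two are close, which lowers the complex and the transition state by a few kcal/mol against the separated molecules (basis-set superposition).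

Next question: what happens when the structures stay put and only the method changes? Side by side, with the saddle point and the minima on both sides kept as optimised at B3LYP-D3(BJ)/def2-SVP, the barrier in electronic energy above the separated molecules in the gas phase comes to 10.7 kcal/mol at B3LYP-D3(BJ)/def2-SVP, 13.9 kcal/mol at M06-2X/6-31G(d), 19.9 kcal/mol at M06-2X/def2-TZVP and 17.3 kcal/mol at ωB97M-V/def2-TZVP. Taking the shifts one at a time, set against B3LYP-D3(BJ)/def2-SVP, M06-2X/6-31G(d)//B3LYP-D3(BJ)/def2-SVP raises the barrier, counted from the separated molecules, by 3.2 kcal/mol; both barriers are in electronic energy in the gas phase. Likewise, set against B3LYP-D3(BJ)/def2-SVP, M06-2X/def2-TZVP//B3LYP-D3(BJ)/def2-SVP raises the barrier, counted from the separated molecules, by 9.2 kcal/mol; both barriers are in electronic energy in the gas phase.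

Continuum solvent comes last, with two solvents and two models for each. Going from the gas phase to a conductor-like polarizable continuum model of acetonitrile at B3LYP-D3(BJ)/def2-SVP, in electronic energy, raises the barrier, counted from the separated molecules, by 2.5 kcal/mol. With the other model of that solvent, going from the gas phase to the SMD (solvation model based on density) continuum model of acetonitrile at B3LYP-D3(BJ)/def2-SVP, in electronic energy, raises the barrier, counted from the separated molecules, by 1.3 kcal/mol. Moving on to the second solvent, going from the gas phase to a conductor-like polarizable continuum model of toluene at B3LYP-D3(BJ)/def2-SVP, in electronic energy, raises the barrier, counted from the separated molecules, by 1.4 kcal/mol. And with its other model, going from the gas phase to the SMD (solvation model based on density) continuum model of toluene at B3LYP-D3(BJ)/def2-SVP, in electronic energy, moves the barrier, counted from the separated molecules, by 0.6 kcal/mol: the two values count as about the same.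

Now where the step leads. The path ends on a reaction energy that comes to -23.0 kcal/mol between the minima at the two ends of the path, in electronic energy at ωB97M-V/def2-TZVP//B3LYP-D3(BJ)/def2-SVP in the gas phase. The same minima give a reaction energy that comes to -18.3 kcal/mol between the minima at the two ends of the path, in electronic energy at B3LYP-D3(BJ)/def2-SVP in the gas phase. The step as a whole comes with a reaction energy that comes to -32.3 kcal/mol between the separate, relaxed molecules of the two sides, in electronic energy at ωB97M-V/def2-TZVP//B3LYP-D3(BJ)/def2-SVP in the gas phase.

The blind forecast of -24.0 kcal/mol for the reaction energy in electronic energy between the separate, relaxed molecules of the two sides at ωB97M-V/def2-TZVP//B3LYP-D3(BJ)/def2-SVP in the gas phase lies 8.3 kcal/mol over the calculated value.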